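The ring to keep in view is the one at the saddle point of `[CH:4]#[N+:9][NH-:3].C1C[C:6](=[O:8])C1>>C1C[C:6]2(C1)[NH:3][N:9]=[CH:4][O:8]2`: five reacting atoms, C4, N9, N3, C6 and O8. As drawn, from left to right, this step is a 1,3-dipolar cycloaddition of a nitrile imine to a carbonyl group. Reading the drawing, `[CH:4]#[N+:9][NH-:3]` is a chain of three heavy atoms: C4 carries a hydrogen and is triple-bonded to N9, which bears the plus charge, and N3 at the other end bears the minus charge and a hydrogen. Then `[O:8]=[C:6]1CCC1` has a four-membered carbon ring, with C6 as its carbonyl carbon and O8 on it. Two bonds form, C4-O8 and N3-C6. O8-C6 drops to a single bond, and C4-N9 is drawn triple on the left and double on the right.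

The saddle point and the minima on both sides were optimised at B3LYP-D3(BJ)/def2-SVP; every other level here is a single point on those structures. How high is the saddle point above the two molecules, how much energy separates the two sides, and by how much does each number differ from level to level?

For the energies, the level is B3LYP-D3(BJ)/def2-SVP in the gas phase and the energies are given in electronic energy, unless something else is named; a barrier is counted from the separated molecules. The calculation finds a barrier in electronic energy above the separated molecules at B3LYP-D3(BJ)/def2-SVP in the gas phase that comes to 7.9 kcal/mol. For the step as a whole, it finds a -48.0 kcal/mol reaction energy in electronic energy between the separate, relaxed molecules of the two sides at B3LYP-D3(BJ)/def2-SVP in the gas phase.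

Now the other levels, one functional after another, and within each functional one basis set after another.

What comes out when the functional of the geometry is kept and the basis set is changed? That single point yields a barrier in electronic energy above the separated molecules at B3LYP-D3(BJ)/def2-TZVP//B3LYP-D3(BJ)/def2-SVP in the gas phase that comes to 10.8 kcal/mol. For the step as a whole, it has a -42.4 kcal/mol reaction energy in electronic energy between the separate, relaxed molecules of the two sides at B3LYP-D3(BJ)/def2-TZVP//B3LYP-D3(BJ)/def2-SVP in the gas phase. Going from B3LYP-D3(BJ)/def2-SVP to B3LYP-D3(BJ)/def2-TZVP//B3LYP-D3(BJ)/def2-SVP, in electronic energy in the gas phase, raises the barrier, counted from the separated molecules, by 3.0 kcal/mol.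

The second functional comes with two basis sets. What does each one give? One single point yields a barrier in electronic energy above the separated molecules at M06-2X/6-31G(d)//B3LYP-D3(BJ)/def2-SVP in the gas phase that comes to 8.1 kcal/mol. Its counterpart for the whole step is a -58.3 kcal/mol reaction energy in electronic energy between the separate, relaxed molecules of the two sides at M06-2X/6-31G(d)//B3LYP-D3(BJ)/def2-SVP in the gas phase. Going from B3LYP-D3(BJ)/def2-SVP to M06-2X/6-31G(d)//B3LYP-D3(BJ)/def2-SVP, in electronic energy in the gas phase, moves the barrier, counted from the separated molecules, by 0.3 kcal/mol, which counts as about the same. The other basis set yields a barrier in electronic energy above the separated molecules at M06-2X/6-311+G(d,p)//B3LYP-D3(BJ)/def2-SVP in the gas phase that comes to 9.5 kcal/mol. Beside it stands a -53.7 kcal/mol reaction energy in electronic energy between the separate, relaxed molecules of the two sides at M06-2X/6-311+G(d,p)//B3LYP-D3(BJ)/def2-SVP in the gas phase. Going from B3LYP-D3(BJ)/def2-SVP to M06-2X/6-311+G(d,p)//B3LYP-D3(BJ)/def2-SVP, in electronic energy in the gas phase, raises the barrier, counted from the separated molecules, by 1.6 kcal/mol.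

The third functional also comes with two basis sets, and the same questions apply. One single point yields a barrier in electronic energy above the separated molecules at ωB97X-D/def2-SVP//B3LYP-D3(BJ)/def2-SVP in the gas phase that comes to 9.9 kcal/mol. For the whole step, there is a -55.3 kcal/mol reaction energy in electronic energy between the separate, relaxed molecules of the two sides at ωB97X-D/def2-SVP//B3LYP-D3(BJ)/def2-SVP in the gas phase. Going from B3LYP-D3(BJ)/def2-SVP to ωB97X-D/def2-SVP//B3LYP-D3(BJ)/def2-SVP, in electronic energy in the gas phase, raises the barrier, counted from the separated molecules, by 2.0 kcal/mol. The last single point yields a barrier in electronic energy above the separated molecules at ωB97X-D/def2-TZVP//B3LYP-D3(BJ)/def2-SVP in the gas phase that comes to 13.0 kcal/mol. Its counterpart for the whole step is a -50.1 kcal/mol reaction energy in electronic energy between the separate, relaxed molecules of the two sides at ωB97X-D/def2-TZVP//B3LYP-D3(BJ)/def2-SVP in the gas phase. Going from B3LYP-D3(BJ)/def2-SVP to ωB97X-D/def2-TZVP//B3LYP-D3(BJ)/def2-SVP, in electronic energy in the gas phase, raises the barrier, counted from the separated molecules, by 5.1 kcal/mol.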